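`CC[N+:7](=[CH2:9])[O-:4].C/[CH:2]=[CH:8]/[N+](=O)[O-]`

Two bonds have to be made, C9-C2 and O4-C8, in the step `CC[N+:7](=[CH2:9])[O-:4].C/[CH:2]=[CH:8]/[N+](=O)[O-]>>CC[N:7]1[CH2:9][C@@H:2](C)[C@H:8]([N+](=O)[O-])[O:4]1`. No drawn link between two atoms disappears. C9-N7 drops to a single bond. C2-C8 drops to a single bond. As drawn, from left to right, this step is a 1,3-dipolar cycloaddition of a nitrone to an alkene.

I read the structures next. On the left, N7 carries the positive formal charge and O4 the negative one. C9 is a methylene end, and the ethyl group stands on N7. In the other molecule, C2 bears the methyl group and C8 bears the nitro group. The new ring of the product runs N7, C9, C2, C8, O4, and I count five atoms. At the saddle point the reacting atoms form a ring of five atoms, and the calculation has the endo form.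

Now I fix the geometry. The saddle point and the minima on both sides are optimised at B3LYP-D3(BJ)/def2-SVP. Every other level here is a single point on those geometries.

What happens to the barrier when only the basis set changes? What happens when the functional changes as well? How high is the barrier at each level?

I settle the convention now: barriers are counted from the separated molecules; unless something else is named they are given in electronic energy, in the gas phase, at B3LYP-D3(BJ)/def2-SVP.

I take the level that differs in its basis set alone. With B3LYP-D3(BJ)/def2-SVP as the reference, B3LYP-D3(BJ)/6-31G(d)//B3LYP-D3(BJ)/def2-SVP moves the barrier, counted from the separated molecules, by no more than 0.2 kcal/mol, which counts as about the same, in electronic energy in the gas phase.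

Next I take the level with another functional and another basis set. With B3LYP-D3(BJ)/def2-SVP as the reference, ωB97X-D/6-311+G(d,p)//B3LYP-D3(BJ)/def2-SVP gives a barrier, counted from the separated molecules, that is 6.5 kcal/mol higher, in electronic energy in the gas phase.

Now the barriers themselves, starting from the geometry's own level. The calculation has a 2.0 kcal/mol barrier at B3LYP-D3(BJ)/def2-SVP in the gas phase, in electronic energy, above the separated molecules. Then I write down a 2.2 kcal/mol barrier at B3LYP-D3(BJ)/6-31G(d)//B3LYP-D3(BJ)/def2-SVP in the gas phase, in electronic energy, above the separated molecules. I close this set with an 8.5 kcal/mol barrier at ωB97X-D/6-311+G(d,p)//B3LYP-D3(BJ)/def2-SVP in the gas phase, in electronic energy, above the separated molecules.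

One question is left: where does the product side lie, level by level? I begin with a reaction energy of -33.4 kcal/mol at B3LYP-D3(BJ)/def2-SVP in the gas phase, in electronic energy, between the separate, relaxed molecules of the two sides. Then comes a reaction energy of -34.5 kcal/mol at B3LYP-D3(BJ)/6-31G(d)//B3LYP-D3(BJ)/def2-SVP in the gas phase, in electronic energy, between the separate, relaxed molecules of the two sides. I end with a reaction energy of -34.7 kcal/mol at ωB97X-D/6-311+G(d,p)//B3LYP-D3(BJ)/def2-SVP in the gas phase, in electronic energy, between the separate, relaxed molecules of the two sides.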